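`CC(C)[S@:5](=[O:2])[S:6][CH2:8]c1ccc(F)cc1`

A: H8-O2 has to form, and H8-C8 and S6-S5 have to break, in `CC(C)[S@:5](=[O:2])[S:6][CH2:8]c1ccc(F)cc1>>CC(C)[S:5][OH:2].Fc1ccc([CH:8]=[S:6])cc1`.

B: Walk me through the atoms of `CC(C)[S@](=O)SCc1ccc(F)cc1`.

A: S5 carries the isopropyl group, a double bond to O2 and a single bond to S6. S6 is joined to C8, and C8 carries H8, a second hydrogen and the fluorophenyl ring.

B: So H8 goes from C8 to O2, and S5 parts from S6. Name the two fragments.

A: `CC(C)[S:5][OH:2]` keeps the isopropyl group on S5, with O2 on S5 and the former H8 on O2. `Fc1ccc([CH:8]=[S:6])cc1` keeps the fluorophenyl ring and the second hydrogen on C8, with S6 on C8.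

B: As drawn, S5-O2 drops to a single bond and C8-S6 rises to a double bond.

A: The step drawn here, read from left to right, is a syn elimination of a thiosulfinate over five centres, giving a thiocarbonyl compound and a sulfenic acid.

B: The reacting atoms H8, O2, S5, S6 and C8 form a ring of five atoms at the transition state. Let us fix our terms now.

A: Agreed: energies are given in electronic energy at B3LYP-D3(BJ)/def2-SVP in the gas phase and a barrier is counted from the minimum at the reactant end of the path, unless something else is named. Also, by bond order is meant the Wiberg bond order in the IAO basis, by charge the IAO charge.

B: Take H8, O2 and C8 near the start of the stretch, with S5 and S6 beside them.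

A: In the calculation, once 1% of the stretch of the path in which the bonds change lies behind, the electronic energy at B3LYP-D3(BJ)/def2-SVP in the gas phase has come to 3.6 kcal/mol above the minimum at the reactant end of the path; H8-O2 measures 1.91 Å (bond order 0.06), H8-C8 measures 1.11 Å (0.87), S6-S5 measures 2.32 Å (0.69).

B: How high is the transition state?

A: The computed profile has a barrier that comes to 14.7 kcal/mol above the minimum at the reactant end of the path, in electronic energy at B3LYP-D3(BJ)/def2-SVP in the gas phase. Beside it stands a barrier that comes to 24.9 kcal/mol above the minimum at the reactant end of the path, in electronic energy at ωB97M-V/def2-TZVP//B3LYP-D3(BJ)/def2-SVP in the gas phase.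

B: Where does the transition state lie?

A: 46% of the stretch of the path in which the bonds change lies before the transition state.

B: And how far have the bond changes come there?

A: Judged by how far the bond changes have come at the transition state, 51% on average (under 40% early, over 60% late), the transition state is central; the per cent of the stretch says where it lies on the way, which is another measure.

B: Do H8-C8 and H8-O2 change together, or one after the other?

A: Along the path H8-C8 and H8-O2 change together. H8-C8 and H8-O2 are about equally far along at the transition state. Along the path the bonds change in one stage.

B: Where along the stretch does S6-S5 reach the middle of its change?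

A: S6-S5 is half changed at 47% of the stretch of the path in which the bonds change.

B: Now look again at H8-O2, H8-C8 and S6-S5, towards the close of the stretch.

A: Then, once 96% of the stretch of the path in which the bonds change lies behind, the electronic energy at B3LYP-D3(BJ)/def2-SVP in the gas phase has come to 6.1 kcal/mol above the minimum at the reactant end of the path; H8-O2 measures 0.99 Å (bond order 0.79), H8-C8 measures 1.98 Å (0.07), S6-S5 measures 2.85 Å (0.16). For the step as a whole there is a reaction energy that comes to 4.5 kcal/mol between the minima at the two ends of the path, in electronic energy at B3LYP-D3(BJ)/def2-SVP in the gas phase. A basis as small as def2-SVP describes oxidised sulfur poorly. B3LYP-D3(BJ)/def2-SVP puts this step's reaction energy too low: on the same geometries ωB97M-V/def2-TZVP gives +14.3 kcal/mol.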